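`[Au+:4]<-1(<-[P:5](C(C)C)(C(C)C)C(C)C)<-[C:3](c2c([NH2:2])c(cc(c2)OC)-c2[nH]c(cc2)C(NC2CC2)=O)#[C:1]1C`

We start with the organic partner, a benzene ring that carries the alkyne C3-C1 at C3, held on Au4 through both alkyne carbons, with a methyl group on C1. On the neighbouring ring carbon sits the amino group N2, next to that a pyrrole with a cyclopropyl amide, and across the ring from N2 a methoxy group. Here is the step on our board: `[Au+:4]<-1(<-[P:5](C(C)C)(C(C)C)C(C)C)<-[C:3](c2c([NH2:2])c(cc(c2)OC)-c2[nH]c(cc2)C(NC2CC2)=O)#[C:1]1C>>[Au:4]([C:3]1c2c(c(cc(OC)c2)-c2[nH]c(cc2)C(=O)NC2CC2)[NH2+:2][C:1]=1C)<-[P:5](C(C)C)(C(C)C)C(C)C`

The step is the attack of an ortho heteroatom on an aryl alkyne bound to gold. At the start Au4 bears triisopropylphosphine. Both geometries and energies rest on OrbMol v2, which is a neural network potential. By the drawing, C1-N2 forms while Au4-C1 breaks.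

The forecaster was given the drawing, the kind of step, the method and a note on the starting form, and no number. The forecaster took the phosphine as a strong donor that kept the gold fragment linear, with the alkyne held side-on and already slipped toward C3, leaving C1, with its methyl group, as the electrophilic end. It judged N2 a tempered nucleophile, its lone pair partly shared with the ring, while the pyrrole amide beside N2 added some crowding and perhaps a weak hydrogen-bond contact. The forecaster judged the five-membered closure geometrically strained, with the nitrogen reaching across a rigid linear unit, and it expected a moderate barrier rather than a free collapse. It reasoned that the product kept its benzene aromaticity and gained a carbon–gold sigma bond and a carbon–nitrogen bond, yet that the charge came to rest on an acidic anilinium-like nitrogen with nothing around to stabilise it, and it judged the step only modestly downhill. From a moderately exothermic step the forecaster expected a saddle fairly central to slightly early, with gold already sliding away from C1 on its way to becoming nonbonded.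

OrbMol v2 imitates ωB97M-V/def2-TZVPD; a small network taught at this level on similar steps corrected the electronic energies. The complex holds a single positive charge in all, and the counterion was left out. The zero is the first minimum, in gas-phase electronic energy, except where stated. We get a 10.2 kcal/mol barrier in electronic energy. The barrier comes from a single initial conformer. The electronic energies hold no zero-point energy. We also write down 11.2 kcal/mol as the free energy of activation at 298 K and one atmosphere (low modes after Grimme). The thermal terms come from the uncorrected potential. The end lies 13.5 kcal/mol below the start in electronic energy, and in free energy at 298 K, the end minus the start is -9.1 kcal/mol.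

Where does N2 stand on its way in? C1-N2 is 2.33 Å in the transition state and 1.51 Å at the end. And what does the metal do? Au4-C1 moves from 2.29 Å at the start to 2.71 Å at the saddle and to 3.06 Å at the end. Au4-C3 stands at 2.11 Å in the transition state, against 2.26 Å at the start and 2.07 Å at the end, and C3-C1 goes from 1.23 Å at the start to 1.26 Å in the transition state and to 1.33 Å at the end. The angle Au4-C3-C1 runs from 75° at the start to 104° at the saddle point and to 127° at the end, and the angle P5-Au4-C3 is 175° at the saddle point and 179° at the end.

Now we hold the forecast up against all this. For the barrier in electronic energy the guess was 14.0 kcal/mol, 3.8 kcal/mol too high, and the forecast of -6.0 kcal/mol for the end minus the start in electronic energy turned out 7.5 kcal/mol too high. The guess of 2.02 Å for C1-N2 at the transition state proved 0.31 Å too short, and the forecast of 2.75 Å for Au4-C1 at the saddle point proved 0.04 Å too long.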